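Look at what sits next to the reacting atoms in `CSc1occ([CH:9]=[O:4])n1.[OH:2][C:10]([C@@H]1CCC[N:11]1/[CH:1]=[CH:7]/C)=O>>c1(coc(n1)SC)[C@@H:9]([C@@H:7](/[CH:1]=[N+:11]1/[C@@H](CCC1)[C:10](=O)[O-:2])C)[OH:4]`. On the substrate, the aldehyde carbon C9 hangs on an oxazole ring that also carries a methylthio group. In the propanal proline enamine, C7 bears a methyl group and is double-bonded to C1, and C1 sits on the ring nitrogen N11. The carboxylic acid on the ring carbon next to N11 holds H2 on O2.

The drawing shows an addition of a proline enamine to an aldehyde.

Between the two sides, C9-C7 forms, H2-O2 breaks and O4-H2 forms. C1-C7 turns into a single bond, N11-C1 becomes a double bond, and C9-O4 drops to a single bond. The product is drawn with a positive charge on N11 and a negative charge on O2.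

From the structures, the electron-poor ring should activate the aldehyde, and the nitrogen lone pair should make the enamine electron-rich. The forecaster judged delivery of the proton by the acid essential in the gas phase, since it should keep charge separation modest. The forecaster pictured a bound pair of partners, held by a weak contact between the acid and the aldehyde oxygen and by dispersion. It expected that binding to offset part of the intrinsic barrier. The saddle point should then lie above the separated reactants.

For the energy of the step, the forecaster reasoned that trading the carbonyl pi bond for a new carbon-carbon bond should pay. It thought the iminium carboxylate would be poorly stabilized in the gas phase. It expected a weak contact from the new hydroxyl group to the carboxylate to win back part of that penalty. It concluded that the two effects should nearly cancel, with the step ending downhill.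

To put numbers on this, energies are gas-phase electronic energy, counted from the separate molecules, save where noted. Energies and coordinates were taken from the neural network potential OrbMol v2.

At the transition state the calculation gives a 3.5 kcal/mol barrier above the isolated molecules, in electronic energy. On this barrier, the blind guess of 6.0 kcal/mol for the barrier in electronic energy above the isolated molecules turned out 2.5 kcal/mol too high. The barrier belongs to a single starting conformer.

The treatment of low modes after Grimme gives each vibration an entropy between that of a harmonic oscillator and that of a free rotor, closer to the rotor the softer the vibration, while zero-point energy and enthalpy stay harmonic. On the scale of free energy (1 atm, 298 K, low modes treated after Grimme), the barrier from the separated molecules is 15.5 kcal/mol higher than in electronic energy. The free-energy figure comes out as a 19.0 kcal/mol barrier above the separated molecules, in free energy.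

Next question: from where is the barrier counted? Counting from the complex of the two partners instead of the separated molecules puts 9.4 kcal/mol on the electronic barrier. The computed saddle point stands at a 12.9 kcal/mol barrier above the complex of the two partners, in electronic energy. Its free-energy counterpart is a 14.3 kcal/mol barrier above the complex of the two partners, in free energy.

This step has a reaction energy that comes to -1.0 kcal/mol between the two end minima (from the complex, not from the isolated molecules), in electronic energy. It also has a reaction energy that comes to -10.3 kcal/mol between the isolated, relaxed molecules of the two sides, in electronic energy. The blind forecast of -3.0 kcal/mol for the reaction energy in electronic energy between the separated, relaxed molecules of the two sides ended up 7.3 kcal/mol too high. The potential was built to copy ωB97M-V with def2-TZVPD. A correction fitted to DFT on related steps lowered the energy of the saddle point by three tenths of a kcal/mol. Zero-point energy is missing from the electronic energies, and a hydrogen moves in this step.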